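Two bonds have to be made in `Cl[C:4]#[N+:9][N-:3]c1ccccc1.C[C:1](c1ncco1)=[O:8]>>C[C@@:1]1(c2ncco2)[N:3](c2ccccc2)[N:9]=[C:4](Cl)[O:8]1`: C4-O8 and N3-C1 form, and none breaks as drawn. C4-N9 is drawn triple in the reactant and double in the product. O8-C1 drops to a single bond. The product holds a five-membered ring of C1, N3, N9, C4 and O8. In it C1 carries the methyl group and the oxazole ring, N3 the phenyl ring, and C4 the chlorine.

As drawn, from left to right, this step is a 1,3-dipolar cycloaddition of a nitrile imine to a carbonyl group.

How high is the saddle point on the way to this ring, and is that height one number or several? A number needs a statement of what is counted and from where. Here, what follows is electronic energy at ωB97M-V/def2-TZVP on geometries from B3LYP-D3(BJ)/def2-SVP in the gas phase, with each barrier counted from the separated molecules, wherever nothing else is named. For the bare climb, the calculation finds a barrier that comes to 3.0 kcal/mol in electronic energy above the separated molecules at ωB97M-V/def2-TZVP//B3LYP-D3(BJ)/def2-SVP in the gas phase.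

What becomes of that height once the nuclei have their zero-point vibration? The same saddle point then carries a barrier that comes to 3.7 kcal/mol in electronic energy with zero-point energy above the separated molecules at ωB97M-V/def2-TZVP//B3LYP-D3(BJ)/def2-SVP in the gas phase.

Enthalpy is the next kind to ask about. For this kind the step has a barrier that comes to 3.3 kcal/mol in enthalpy above the separated molecules at ωB97M-V/def2-TZVP//B3LYP-D3(BJ)/def2-SVP in the gas phase. At B3LYP-D3(BJ)/def2-SVP in the gas phase, enthalpy in place of electronic energy moves the barrier, counted from the separated molecules, by 0.3 kcal/mol: the two values count as about the same.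

What does free energy make of the same structure? With every vibration treated as harmonic, the step shows a barrier that comes to 17.3 kcal/mol in free energy (harmonic, 1 atm) above the separated molecules at ωB97M-V/def2-TZVP//B3LYP-D3(BJ)/def2-SVP in the gas phase. At B3LYP-D3(BJ)/def2-SVP in the gas phase, free energy (harmonic, 1 atm) in place of electronic energy raises the barrier, counted from the separated molecules, by 14.3 kcal/mol.

Does the treatment of the low modes count for anything? Handling them after Grimme brings a barrier that comes to 18.2 kcal/mol in free energy (low modes after Grimme, 1 atm) above the separated molecules at ωB97M-V/def2-TZVP//B3LYP-D3(BJ)/def2-SVP in the gas phase.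

One choice is left, the standard state. The standard state of a free energy for dissolved species is the reference concentration at which each species is taken to be present. With the harmonic treatment, this reference brings a barrier that comes to 15.4 kcal/mol in free energy (harmonic, 1 M) above the separated molecules at ωB97M-V/def2-TZVP//B3LYP-D3(BJ)/def2-SVP in the gas phase. With the low modes after Grimme, the step has a barrier that comes to 16.3 kcal/mol in free energy (low modes after Grimme, 1 M) above the separated molecules at ωB97M-V/def2-TZVP//B3LYP-D3(BJ)/def2-SVP in the gas phase. At B3LYP-D3(BJ)/def2-SVP in the gas phase, free energy (low modes after Grimme, 1 M) in place of electronic energy raises the barrier, counted from the separated molecules, by 13.3 kcal/mol.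

Where does the step lead, once the ring is closed?

The path ends with a reaction energy that comes to -51.1 kcal/mol in electronic energy between the minima at the two ends of the path at ωB97M-V/def2-TZVP//B3LYP-D3(BJ)/def2-SVP in the gas phase.

Beside it stands a reaction energy that comes to -41.4 kcal/mol in electronic energy between the minima at the two ends of the path at B3LYP-D3(BJ)/def2-SVP in the gas phase.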